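The job in `C[C:4](=[O:6])[C:9](c1ncco1)=[C:8]=[O:2].CO[C:7]#[CH:5]>>CO[c:7]1[o:6][c:4](C)[c:9](-c2ncco2)[c:8](=[O:2])[cH:5]1` is to make two new bonds, O6-C7 and C8-C5. No bond is drawn as breaking outright; what changes elsewhere is bond order. O6-C4 drops to a single bond, C9-C8 drops to a single bond, and C4-C9 rises to a double bond. The triple bond C7-C5 of the alkyne becomes a ring bond. Read the left-hand molecule as a four-atom stretch, O6, C4, C9, C8, with the ketone oxygen at one end and the ketene carbon at the other. The alkyne brings C7 and C5 to close it: O6 lands on the carbon that bears the methoxy group, and C8 takes the alkyne carbon that bears the hydrogen. The product carries a six-membered ring with one oxygen in it. C8 keeps O2 as a carbonyl, the methyl group stays on C4, and the five-membered ring stays on C9.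

The step drawn here, read from left to right, is a [4+2] cycloaddition of an alpha-oxoketene with an alkyne to a 4H-pyran-4-one.

Anyone planning to run this has three questions. How high is the climb to the saddle point? Measured from what starting point? And how far does that figure move when the same structures are treated by a different method?

For the energies, one convention comes first: the level is ωB97M-V/def2-TZVP//B3LYP-D3(BJ)/def2-SVP in the gas phase and the energies are given in electronic energy, unless something else is named; a barrier is counted from the separated molecules.

Start with the two reagents apart, each on its own. The calculation has a barrier in electronic energy above the separated molecules at ωB97M-V/def2-TZVP//B3LYP-D3(BJ)/def2-SVP in the gas phase that comes to 10.2 kcal/mol. Those two molecules can also form a complex, and that minimum is a starting point of its own. Here the step has a barrier in electronic energy above the complex of the two partners at ωB97M-V/def2-TZVP//B3LYP-D3(BJ)/def2-SVP in the gas phase that comes to 16.8 kcal/mol. How far apart do the two zeros lie? Counted from the complex of the two partners the barrier in electronic energy at B3LYP-D3(BJ)/def2-SVP in the gas phase is 8.5 kcal/mol higher than counted from the separated molecules. Keep basis-set superposition in mind: with a double-zeta basis, partners that sit close use each other's basis functions, so the complex and the saddle point both come out a few kcal/mol too low relative to the separated molecules.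

Now leave the structures alone and change only the way the energy is worked out on them. On the geometries optimised at B3LYP-D3(BJ)/def2-SVP, the saddle point's and those of the minima on both sides, the barrier in electronic energy above the separated molecules in the gas phase comes to 3.5 kcal/mol at B3LYP-D3(BJ)/def2-SVP, 6.8 kcal/mol at B3LYP-D3(BJ)/def2-TZVP, 6.4 kcal/mol at M06-2X/6-31G(d), 8.1 kcal/mol at ωB97X-D/def2-SVP and 10.2 kcal/mol at ωB97M-V/def2-TZVP. Each of those can also be read against the level that produced the geometries. Set against B3LYP-D3(BJ)/def2-SVP, B3LYP-D3(BJ)/def2-TZVP//B3LYP-D3(BJ)/def2-SVP raises the barrier, counted from the separated molecules, by 3.3 kcal/mol, both in electronic energy in the gas phase. In the same way, set against B3LYP-D3(BJ)/def2-SVP, M06-2X/6-31G(d)//B3LYP-D3(BJ)/def2-SVP raises the barrier, counted from the separated molecules, by 2.9 kcal/mol, both in electronic energy in the gas phase. And set against B3LYP-D3(BJ)/def2-SVP, ωB97X-D/def2-SVP//B3LYP-D3(BJ)/def2-SVP raises the barrier, counted from the separated molecules, by 4.6 kcal/mol, both in electronic energy in the gas phase.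

Last, where does the step lead once the ring is closed? The step has a reaction energy in electronic energy between the minima at the two ends of the path at ωB97M-V/def2-TZVP//B3LYP-D3(BJ)/def2-SVP in the gas phase that comes to -62.5 kcal/mol. Its path also has a reaction energy in electronic energy between the minima at the two ends of the path at B3LYP-D3(BJ)/def2-SVP in the gas phase that comes to -66.0 kcal/mol.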